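How high is the climb that opens this four-membered ring? I write the step down and read it: `C[C@@:3]1(c2c(F)c(F)c(F)c(F)c2F)[CH2:6][CH:7]=[N:8]1>>C/[C:3](c1c(F)c(F)c(F)c(F)c1F)=[N:8]/[CH:7]=[CH2:6]`.

The step drawn here, read from left to right, is a four-electron ring opening of a 1-azetine.

I begin with the drawing. The ring runs from C3 to C6, on to C7, on to N8 and back to C3. C3 carries a methyl group and a pentafluorophenyl ring. C6 is a methylene group. C7 carries one hydrogen and is double-bonded to N8. In the product the ring is gone, and the atoms stand in an open chain: C3, N8, C7, C6.

Now I list what must change. One bond breaks, and that bond is C6-C3. C6-C7 rises to a double bond. N8-C3 rises to a double bond. C7-N8 drops to a single bond. That settles the bookkeeping.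

The open questions come next. How long is the breaking bond at the saddle point? How far has it travelled there? What have the other three bonds done by that point? What happens to the charge at each end of the breaking bond?

I take the length. The optimised structures have C6-C3 at 1.57 Å at the reactant end of the path and C6-C3 at 2.15 Å at the transition state.

Length alone leaves the progress open, so I turn to bond orders. Bond orders are Wiberg bond orders in the IAO basis and charges are IAO charges, at B3LYP-D3(BJ)/def2-SVP. For the breaking bond the calculation has a C6-C3 bond order of 0.53 at the transition state, and C6-C3 has covered 47% of the way to its product bond order. Around the ring I find a C6-C7 bond order of 1.32, an N8-C3 bond order of 1.28 and a C7-N8 bond order of 1.61.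

Where does that put the saddle point between the two ends? The saddle point is central. Is there any pause along the way? Along the path the bonds change in one stage.

On to the charges, each beside its starting value. At one end I see C6 with a charge of -0.28 e at the reactant end of the path and C6 with a charge of -0.35 e at the transition state. At the other end stands C3 with a charge of 0.15 e at the reactant end of the path, next to C3 with a charge of 0.20 e at the transition state.

Now I can return to my opening question. Unless something else is named, an energy here is an electronic energy at ωB97M-V/def2-TZVP on geometries from B3LYP-D3(BJ)/def2-SVP in the gas phase, and a barrier is counted from the reactant at its lowest located minimum. The calculation arrives at a barrier of 37.2 kcal/mol in electronic energy above the reactant at its lowest located minimum at ωB97M-V/def2-TZVP//B3LYP-D3(BJ)/def2-SVP in the gas phase.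

What does a surrounding continuum do to that height? Going from the gas phase to the SMD (solvation model based on density) continuum model of acetonitrile at B3LYP-D3(BJ)/def2-SVP, in electronic energy, raises the barrier, counted from the reactant at its lowest located minimum, by 1.3 kcal/mol. The second model gives a separate answer: going from the gas phase to a conductor-like polarizable continuum model of acetonitrile at B3LYP-D3(BJ)/def2-SVP, in electronic energy, moves the barrier, counted from the reactant at its lowest located minimum, by 0.6 kcal/mol, which counts as about the same.

One thing remains: where does the step end? It ends with a -5.6 kcal/mol reaction energy in electronic energy between the separate, relaxed molecules of the two sides at ωB97M-V/def2-TZVP//B3LYP-D3(BJ)/def2-SVP in the gas phase.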